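`C1CC1[N+:1](=[CH2:8])[O-:4].C[C:6]#[C:9]c1c(F)c(F)c(F)c(F)c1F`

C8-C9 and O4-C6 are the two bonds to be made in `C1CC1[N+:1](=[CH2:8])[O-:4].C[C:6]#[C:9]c1c(F)c(F)c(F)c(F)c1F>>C[C:6]1=[C:9](c2c(F)c(F)c(F)c(F)c2F)[CH2:8][N:1](C2CC2)[O:4]1`. No bond is drawn as breaking: C8-N1 drops to a single bond, and C9-C6, a triple bond in the starting partner, stands as a double bond in the product ring of five atoms. The partner `[CH2:8]=[N+:1]([O-:4])C1CC1` brings C8, N1 and O4 to that ring, and `C[C:6]#[C:9]c1c(F)c(F)c(F)c(F)c1F` brings C9 and C6.

The second reaction keeps `[CH2:8]=[N+:1]([O-:4])C1CC1` and replaces the pentafluorophenyl group on C9 by an isopropyl group, giving the partner `C[C:6]#[C:9]C(C)C`. The methyl group on C6 stays in both. The change sits directly on C9, an atom that gains a bond, and C6, the other carbon that gains one, is its neighbour. How high is the barrier in each member? Does the change show up mainly in the bond at C9, or also in O4-C6, one atom further off? Which charges on the reacting atoms differ between the two transition states?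

Energies are given in electronic energy at ωB97M-V/def2-TZVP//B3LYP-D3(BJ)/def2-SVP in the gas phase and a barrier is counted from the complex of the two partners, unless something else is named. In the calculation, from the pentafluorophenyl member to the isopropyl member the barrier in electronic energy above the complex of the two partners at ωB97M-V/def2-TZVP//B3LYP-D3(BJ)/def2-SVP in the gas phase goes up by 1.6 kcal/mol, from 18.4 kcal/mol to 20.0 kcal/mol.

Now the two transition states. By bond order is meant the Wiberg bond order in the IAO basis, by charge the IAO charge, at B3LYP-D3(BJ)/def2-SVP. The transition state is early in both members. The group stands on C9. The bond to ask about next is C8-C9. C8-C9 at the transition state of the pentafluorophenyl member, 2.22 Å, is longer than that bond at the transition state of the isopropyl member, 2.13 Å. The other new bond, O4-C6, closes at the neighbour of C9. O4-C6 at the transition state of the pentafluorophenyl member, 2.07 Å, is shorter than that bond at the transition state of the isopropyl member, 2.19 Å. For the pentafluorophenyl member, how evenly have the two new bonds come in? In the optimised structure, C8-C9 and O4-C6 are about equally far along at the transition state of the pentafluorophenyl member.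

Where does each path end, once the ring has closed? On the computed path, the reaction energy in electronic energy between the minima at the two ends of the path at ωB97M-V/def2-TZVP//B3LYP-D3(BJ)/def2-SVP in the gas phase for the isopropyl member, -40.2 kcal/mol, is higher than that for the pentafluorophenyl member, -42.9 kcal/mol.

Now the charges, atom by atom. The methylene end of `[CH2:8]=[N+:1]([O-:4])C1CC1` carries C8, the atom that meets C9. The charge on C8 at the transition state of the pentafluorophenyl member, -0.18 e, and that at the transition state of the isopropyl member, -0.19 e, are about the same. C9 itself carries the group that was changed. The charge on C9 at the transition state of the pentafluorophenyl member, -0.14 e, is more negative than that at the transition state of the isopropyl member, -0.11 e. C6 carries the methyl group in both members and is the carbon that meets O4. The charge on C6 at the transition state of the pentafluorophenyl member, 0.07 e, is more positive than that at the transition state of the isopropyl member, 0.00 e. Does the charge on C6 go along with the barrier here?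

In this pair the lower barrier in electronic energy above the complex of the two partners at ωB97M-V/def2-TZVP//B3LYP-D3(BJ)/def2-SVP in the gas phase goes with the more positive charge on C6 at the transition state.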